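`C1[C@@H]2[CH2:4][C@@H:7]2[O:1]1`

Let us start at the board with the bonds. C7-H7 breaks, C4-C7 breaks, and C4-H7 forms. Here is the whole step, labels on: `C1[C@@H]2[CH2:4][C@@H:7]2[O:1]1>>C1[C@H]([CH3:4])[C-:7]=[O+:1]1`.

We read the reactant `C1[O:1][C@H:7]2[CH2:4][C@@H]12` as drawn. A four-membered ring holding the oxygen shares an edge with a three-membered carbon ring. C7 belongs to both rings and carries H7. O1 is bonded to C7. C4 is the methylene corner of the three-membered ring.

Now the product `[CH3:4][C@@H]1[C-:7]=[O+:1]C1`. The three-membered ring is gone. C4 has taken H7 and stands as a methyl group on the remaining four-membered ring. C7 has no hydrogen left; it is drawn with a negative formal charge, next to a positive one on O1, and O1-C7 rises to a double bond.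

So the hydrogen moves between two neighbouring carbons while the bond joining them opens. At the saddle point, three of the four named atoms form a ring, and one bond that changes lies outside it.

The saddle point and the minima on both sides are optimised at B3LYP-D3(BJ)/def2-SVP. The other levels we look at are single points on those geometries.

What do we want to know? How high is the barrier for this hydrogen shift? And how far does that number depend on the level we quote it at?

Before any energy goes on the board, our convention: energies are given in electronic energy at B3LYP-D3(BJ)/def2-SVP in the gas phase, unless something else is named, and a barrier is counted from the minimum at the reactant end of the path.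

We take the shifts ahead of the barriers. We begin by switching off the dispersion correction: at B3LYP-D3(BJ)/def2-SVP, in electronic energy, the D3(BJ) dispersion term moves the barrier, counted from the minimum at the reactant end of the path, by 0.1 kcal/mol, which counts as about the same.

Then we go to the other functional with its own basis set: set against B3LYP-D3(BJ)/def2-SVP, ωB97M-V/def2-TZVP//B3LYP-D3(BJ)/def2-SVP moves the barrier, counted from the minimum at the reactant end of the path, by 0.7 kcal/mol, which counts as about the same, both in electronic energy in the gas phase.

Now the barriers themselves, side by side: with the saddle point and the minima on both sides kept as optimised at B3LYP-D3(BJ)/def2-SVP, the barrier in electronic energy above the minimum at the reactant end of the path in the gas phase comes to 55.3 kcal/mol at B3LYP-D3(BJ)/def2-SVP, 55.4 kcal/mol at B3LYP/def2-SVP and 54.7 kcal/mol at ωB97M-V/def2-TZVP.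

That leaves the energy between the two ends of the path. Where does the product minimum lie? At the geometry's own level we write down a reaction energy of 26.0 kcal/mol in electronic energy between the minima at the two ends of the path at B3LYP-D3(BJ)/def2-SVP in the gas phase.

Next on the board comes a reaction energy of 26.1 kcal/mol in electronic energy between the minima at the two ends of the path at B3LYP/def2-SVP//B3LYP-D3(BJ)/def2-SVP in the gas phase.

The third entry is a reaction energy of 24.8 kcal/mol in electronic energy between the minima at the two ends of the path at ωB97M-V/def2-TZVP//B3LYP-D3(BJ)/def2-SVP in the gas phase.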